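`C/[N:5]=[N+:8](\C)[N-:3]c1cccc(Cl)c1.Cl[C:1]#[CH:4]`

Notes to self, groups first, straight from the structures as drawn. N3 carries the formal negative charge and an aryl ring with a chlorine meta to N3. N8, next to it, carries the formal positive charge and a methyl group. N5, at the other end, carries a methyl group. On the alkyne, C1 bears the chlorine and C4 bears the hydrogen.

The whole step: `C/[N:5]=[N+:8](\C)[N-:3]c1cccc(Cl)c1.Cl[C:1]#[CH:4]>>C[N:5]1[N:8](C)[N:3](c2cccc(Cl)c2)[CH:4]=[C:1]1Cl`.

The step drawn here, read from left to right, is a 1,3-dipolar cycloaddition of an azimine to an alkyne.

N5-C1 and N3-C4 are the two new bonds, and the product has a five-membered ring of N5, N8, N3, C4 and C1. In the drawing, N5-N8 drops to a single bond and C1-C4 drops to a double bond.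

The forecaster reasoned that azimines are less stabilised dipoles than azides, so they should lose less on distortion toward the transition geometry. The forecaster also expected a pull the other way, with no strong activation on the alkyne and an aryl group on N3 that should temper its nucleophilicity. For the overall energy, the forecaster reasoned that two strong sigma bonds would form at the expense of one alkyne pi bond and the weak dipolar delocalisation of the azimine. It expected the step to run downhill on those terms.

One saddle point, several possible numbers: the convention comes first. What follows is electronic energy at ωB97M-V/def2-TZVP on geometries from B3LYP-D3(BJ)/def2-SVP in the gas phase wherever nothing else is named, with each barrier counted from the separated molecules. The calculation finds a 15.3 kcal/mol barrier in electronic energy above the separated molecules at ωB97M-V/def2-TZVP//B3LYP-D3(BJ)/def2-SVP in the gas phase for this step. The blind forecast of 14.0 kcal/mol for the barrier in electronic energy above the separated molecules at ωB97M-V/def2-TZVP//B3LYP-D3(BJ)/def2-SVP in the gas phase lies 1.3 kcal/mol under the calculated value and counts as a hit.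

Now the other levels, side by side. On the geometries optimised at B3LYP-D3(BJ)/def2-SVP, the saddle point's and those of the minima on both sides, the barrier in electronic energy above the separated molecules in the gas phase comes to 11.5 kcal/mol at B3LYP-D3(BJ)/def2-SVP, 15.4 kcal/mol at B3LYP-D3(BJ)/def2-TZVP, 14.1 kcal/mol at PBE0-D3(BJ)/def2-TZVP and 15.3 kcal/mol at ωB97M-V/def2-TZVP. Against the geometry's own level there are two shifts to note. Going from B3LYP-D3(BJ)/def2-SVP to B3LYP-D3(BJ)/def2-TZVP//B3LYP-D3(BJ)/def2-SVP, in electronic energy in the gas phase, raises the barrier, counted from the separated molecules, by 3.9 kcal/mol. Next, going from B3LYP-D3(BJ)/def2-SVP to PBE0-D3(BJ)/def2-TZVP//B3LYP-D3(BJ)/def2-SVP, in electronic energy in the gas phase, raises the barrier, counted from the separated molecules, by 2.6 kcal/mol.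

Last, where the step leads. The step ends with a reaction energy of -50.9 kcal/mol in electronic energy between the minima at the two ends of the path at ωB97M-V/def2-TZVP//B3LYP-D3(BJ)/def2-SVP in the gas phase. The geometry's own level gives a reaction energy of -48.2 kcal/mol in electronic energy between the minima at the two ends of the path at B3LYP-D3(BJ)/def2-SVP in the gas phase. The two sides show a reaction energy of -62.8 kcal/mol in electronic energy between the separate, relaxed molecules of the two sides at ωB97M-V/def2-TZVP//B3LYP-D3(BJ)/def2-SVP in the gas phase. The blind forecast of -58.0 kcal/mol for the reaction energy in electronic energy between the separate, relaxed molecules of the two sides at ωB97M-V/def2-TZVP//B3LYP-D3(BJ)/def2-SVP in the gas phase lies 4.8 kcal/mol over the calculated value.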